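Start with what you can read off the drawings: `[O:9]=[C:1]=[CH:10][C:5](=[O:6])c1ccncc1` and `COc1cccc([C:5](=[O:6])[CH:10]=[C:1]=[O:9])c1`, each meeting `[CH:4]#[C:2]C`. In both chain molecules, C5 carries the carbonyl oxygen O6 and an aryl ring, and it is bonded to C10. C10 is doubly bonded to the ketene carbon C1, which in turn is doubly bonded to O9. On the alkyne, C2 carries the methyl group and C4 carries a hydrogen.

What differs? Only the group on C5. One member has a 4-pyridyl group there, with the ring nitrogen para to the ring carbon joined to C5. The other has a 3-methoxyphenyl group, with the methoxy group meta to that carbon. C5 is next to O6, and O6 gains a bond, as the reaction drawn for the first member shows: `c1cc([C:5]([CH:10]=[C:1]=[O:9])=[O:6])ccn1.C[C:2]#[CH:4]>>C[c:2]1[c:1](=[O:9])[cH:10][c:5](-c2ccncc2)[o:6][cH:4]1`.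

Which bonds change? O6-C4 and C1-C2 form. C5-C10 rises to a double bond, while O6-C5 and C10-C1 drop to single bonds and C2-C4 drops from a triple to a double bond. The product, `Cc1coc(-c2ccncc2)cc1=O`, holds a six-membered ring, and the other member runs the same way with the same labels.

What should such a swap do to the barrier? The forecaster reasoned that the ring nitrogen of the 4-pyridyl group would pull density from the ring carbon joined to C5. That pull should lower the acceptor orbital of the acylketene and should make C1 a better electrophile toward the alkyne. The 3-methoxyphenyl group was thought to behave close to plain phenyl. The forecaster reasoned that a methoxy group in the meta position could not donate into the carbon joined to C5. The forecaster expected the 4-pyridyl member to have the lower barrier, and it guessed a figure for the gap.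

Unless something else is named, an energy here is an electronic energy at ωB97M-V/def2-TZVP on geometries from B3LYP-D3(BJ)/def2-SVP in the gas phase, and a barrier is counted from the separated molecules. The blind forecast that the 4-pyridyl member would have the lower barrier holds: the barrier in electronic energy above the separated molecules at ωB97M-V/def2-TZVP//B3LYP-D3(BJ)/def2-SVP in the gas phase for the 4-pyridyl member, 24.2 kcal/mol, is lower than that for the 3-methoxyphenyl member, 25.8 kcal/mol. As for the size of the gap, the blind forecast of 1.5 kcal/mol for the gap by which the 4-pyridyl member would lie below the other, both barriers taken in electronic energy above the separated molecules at ωB97M-V/def2-TZVP//B3LYP-D3(BJ)/def2-SVP in the gas phase, came out 0.1 kcal/mol too small, which counts as a hit. Set the two members side by side and the barrier in electronic energy above the separated molecules at ωB97M-V/def2-TZVP//B3LYP-D3(BJ)/def2-SVP in the gas phase of the 3-methoxyphenyl member lies 1.6 kcal/mol above that of the 4-pyridyl member.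

Now look at each member's transition state. The bonds to ask about are O6-C4, at the atom next to the change, and then C1-C2. The bond orders are of Wiberg's kind, in the IAO basis, at B3LYP-D3(BJ)/def2-SVP. Bond by bond, the two members are about the same in the mean share of their change in bond order that the two forming bonds have made, the share of its change in bond order that O6-C4 has made, the share of its change in bond order that C1-C2 has made and the synchronicity, all at the transition state. Inside one member you can also compare the two forming bonds: C1-C2 is further along than O6-C4 at the transition state of the 4-pyridyl member. And where on the path do these saddle points stand? The transition state is early in both members.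

Where does the step end? The reaction energy in electronic energy between the separate, relaxed molecules of the two sides at ωB97M-V/def2-TZVP//B3LYP-D3(BJ)/def2-SVP in the gas phase for the 4-pyridyl member, -56.1 kcal/mol, is lower than that for the 3-methoxyphenyl member, -55.0 kcal/mol. A second pair of barriers closes the case: the barrier in electronic energy above the separated molecules at B3LYP-D3(BJ)/def2-SVP in the gas phase for the 4-pyridyl member, 16.0 kcal/mol, is lower than that for the 3-methoxyphenyl member, 17.5 kcal/mol.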